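Groups at the reacting atoms, as drawn in `C[CH:7](O)[CH:4](C(N)[C:3](N)=[O:8])[OH:5]>>C[CH:7](O)[C:3](N)(C(N)[CH:4]=[O:5])[OH:8]`: C3 is the carbonyl carbon of a primary amide, with O8 as its double-bonded oxygen and an amino group beside it, and C4 carries one hydrogen and the hydroxyl group O5-H5. The class of this step gathers steps that start from one molecule, drawn from two public data sets and recomputed alike, in each of which, as here, a carbon-carbon bond forms, a hydrogen-oxygen bond forms, a carbon-carbon bond breaks, a hydrogen-oxygen bond breaks, a carbon-oxygen single bond becomes a double bond and a carbon-oxygen double bond becomes a single bond. The sorting looks at the changing bonds and at which of them share an atom, at nothing beyond in the molecule; the members hold up to 10 non-hydrogen atoms.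

The reactant, `C[CH:7](O)[CH:4]([OH:5])C(N)[C:3](N)=[O:8]`, is an open chain of five carbons. Next to C4 stands C7, which bears a methyl group, a hydroxyl group and one hydrogen. On the other side of C4 comes an unlabelled carbon with an amino group and one hydrogen, and that carbon links C4 to C3: the two share no bond in the drawing, and the amide carbon lies two bonds away from C4.

Now the changes. C4-C7 breaks and C7-C3 forms, which carries C7 with its methyl and hydroxyl groups from C4 onto the amide carbon. H5 changes partner in the same step: O5-H5 breaks and O8-H5 forms. C4-O5 rises to a double bond, and C3-O8 drops to a single bond. At the saddle point the six reacting atoms, C3, C4, C7, O5, O8 and H5, form a ring.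

The product, `C[CH:7](O)[C:3](N)([OH:8])C(N)[CH:4]=[O:5]`, has an aldehyde at C4, which now bears one hydrogen and the double-bonded O5. C3 is now a saturated carbon bearing C7, the amino group and the hydroxyl group O8-H5.

Electronic energies in the gas phase, barriers from the minimum at the reactant end of the path; both levels on geometries from B3LYP-D3(BJ)/def2-SVP. This step's barrier reads 73.8 kcal/mol at B3LYP/def2-SVP and 72.4 kcal/mol at B3LYP-D3(BJ)/def2-SVP, a move by -1.4 kcal/mol. Its class, 178 steps computed alike, has a median of -0.9 kcal/mol for that change, with eight of ten from -1.9 kcal/mol to 0.0 kcal/mol: this step lies inside that span. Here the allowance outweighs the class's median move, -0.9 kcal/mol; for a next step of this class computed alike, add the class's median to its barrier at B3LYP/def2-SVP and allow 1.0 kcal/mol either way for the barrier at B3LYP-D3(BJ)/def2-SVP: of the steps counted, eight of ten or more bear that out. This step's own barriers, 73.8 kcal/mol at B3LYP/def2-SVP and 72.4 kcal/mol at B3LYP-D3(BJ)/def2-SVP, differ by 1.4 kcal/mol; adding the median gives 72.9 kcal/mol and leaves 0.5 kcal/mol: within the allowance. This step is itself among the 178 steps counted.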